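`C[CH:1]=[N+:4]=[N-:6].CN(C)C(=O)[C:2]#[N:9]`

In the diazo compound, C1 carries a methyl group and one hydrogen and is bonded to N4, and N4 is bonded to the terminal N6. In the nitrile, C2 carries the carbonyl carbon of a dimethylamide group and is triple-bonded to the terminal N9. The step as drawn is `C[CH:1]=[N+:4]=[N-:6].CN(C)C(=O)[C:2]#[N:9]>>CN(C)C(=O)[C:2]1=[N:9][N:6]=[N:4][C@@H:1]1C`. As drawn, from left to right, this step is a 1,3-dipolar cycloaddition of a diazo compound to a nitrile. C1-C2 is one new bond and N6-N9 is the other. C1-N4 drops to a single bond, and C2-N9 drops to a double bond. The product has a ring of five atoms, with the methyl group on C1 and the dimethylamide group on C2.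

How high is this step? The saddle point between these structures carries several numbers at once, each correct in its own terms. From what zero is the barrier taken, and how far does the figure move when the level or the surroundings change?

For a start, barriers are counted from the separated molecules; unless something else is named they are given in electronic energy, in the gas phase, at ωB97M-V/def2-TZVP//B3LYP-D3(BJ)/def2-SVP. On that footing the calculation finds a barrier in electronic energy above the separated molecules at ωB97M-V/def2-TZVP//B3LYP-D3(BJ)/def2-SVP in the gas phase that comes to 10.5 kcal/mol.

The two molecules also meet in a complex at the reactant end of the path, and that minimum is a starting point of its own. Taken from there, the same saddle point shows a barrier in electronic energy above the complex of the two partners at ωB97M-V/def2-TZVP//B3LYP-D3(BJ)/def2-SVP in the gas phase that comes to 16.9 kcal/mol. Counted from the complex of the two partners the barrier in electronic energy at B3LYP-D3(BJ)/def2-SVP in the gas phase is 8.7 kcal/mol higher than counted from the separated molecules. Keep basis-set superposition in mind: with a double-zeta basis, partners that sit close use each other's basis functions, so the complex and the saddle point both come out a few kcal/mol too low relative to the separated molecules.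

What does the choice of method do when the geometries stay fixed? Keeping the structures of the saddle point and of the minima on both sides as B3LYP-D3(BJ)/def2-SVP gave them, the barrier in electronic energy above the separated molecules in the gas phase is 7.0 kcal/mol at B3LYP-D3(BJ)/def2-SVP, 9.8 kcal/mol at M06-2X/6-311+G(d,p), 11.8 kcal/mol at M06-2X/def2-TZVP, 8.3 kcal/mol at PBE0-D3(BJ)/def2-TZVP and 10.5 kcal/mol at ωB97M-V/def2-TZVP. Taken one at a time, set against B3LYP-D3(BJ)/def2-SVP, M06-2X/6-311+G(d,p)//B3LYP-D3(BJ)/def2-SVP raises the barrier, counted from the separated molecules, by 2.8 kcal/mol, both in electronic energy in the gas phase. In the same way, set against B3LYP-D3(BJ)/def2-SVP, M06-2X/def2-TZVP//B3LYP-D3(BJ)/def2-SVP raises the barrier, counted from the separated molecules, by 4.8 kcal/mol, both in electronic energy in the gas phase, and set against B3LYP-D3(BJ)/def2-SVP, PBE0-D3(BJ)/def2-TZVP//B3LYP-D3(BJ)/def2-SVP raises the barrier, counted from the separated molecules, by 1.3 kcal/mol, both in electronic energy in the gas phase.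

What does a continuum around the molecules add to the count? Going from the gas phase to a conductor-like polarizable continuum model of acetonitrile at B3LYP-D3(BJ)/def2-SVP, in electronic energy, raises the barrier, counted from the separated molecules, by 1.9 kcal/mol, and going from the gas phase to the SMD (solvation model based on density) continuum model of acetonitrile at B3LYP-D3(BJ)/def2-SVP, in electronic energy, raises the barrier, counted from the separated molecules, by 1.9 kcal/mol. For the second solvent, going from the gas phase to the SMD (solvation model based on density) continuum model of toluene at B3LYP-D3(BJ)/def2-SVP, in electronic energy, raises the barrier, counted from the separated molecules, by 1.3 kcal/mol.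

Where does the step lead?

The ring closure shows a -14.6 kcal/mol reaction energy in electronic energy between the minima at the two ends of the path at ωB97M-V/def2-TZVP//B3LYP-D3(BJ)/def2-SVP in the gas phase.

The step also has a -9.1 kcal/mol reaction energy in electronic energy between the minima at the two ends of the path at B3LYP-D3(BJ)/def2-SVP in the gas phase.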